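Two bonds have to break in `COC[C:2]1=[CH:1][C@@H:3]2O[C@H:5]1[CH:8]=[CH:4]2>>COC[c:2]1[cH:1][cH:3]o[cH:5]1.[CH:4]#[CH:8]`, C3-C4 and C5-C8, and no bond has to be made between atoms that are separate in the reactant. The step drawn here, read from left to right, is a retro-Diels-Alder loss of an alkyne from a 7-oxanorbornadiene to a furan.

The reactant `COC[C:2]1=[CH:1][C@H:3]2[CH:4]=[CH:8][C@@H:5]1O2` is a bicycle with C3 and C5 as its bridgeheads. Three bridges link these two atoms: a single oxygen atom, the pair C1 and C2 joined by a double bond, and the pair C4 and C8 joined by a double bond. C1 is attached to C3 and C2 to C5; likewise C4 is attached to C3 and C8 to C5. The carbon atoms alone form a six-membered ring, in the sequence C3, C1, C2, C5, C8, C4, and the oxygen bridge divides it into two five-membered rings. The sole substituent is the methoxymethyl group on C2, whose methylene carbon joins the bicycle; C1, C3, C4, C5 and C8 each bear one hydrogen. None of the bonds of the methoxymethyl group changes.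

Loss of C3-C4 and C5-C8 releases the pair C4 and C8 as a separate molecule, and C8-C4 rises to a triple bond in ethyne, `C#C`. In the five-membered ring that keeps the oxygen, C3-C1 rises to a double bond, C2-C5 rises to a double bond and C1-C2 drops to a single bond. The new ring is the furan `COC[c:2]1[cH:1][cH:3]o[cH:5]1`, in which the oxygen lies between C3 and C5, and the methoxymethyl group stays on C2.

Electronic energies in the gas phase, barriers from the reactant at its lowest located minimum; both levels on geometries from B3LYP-D3(BJ)/def2-SVP. From B3LYP-D3(BJ)/def2-SVP to ωB97M-V/def2-TZVP this step's barrier goes from 37.1 kcal/mol to 41.9 kcal/mol: by +4.8 kcal/mol. Eight of ten of the 153 steps of its class computed alike show a move between +3.9 kcal/mol and +7.1 kcal/mol, with a median of +5.4 kcal/mol: this step lies inside that span. The barrier at B3LYP-D3(BJ)/def2-SVP with the class's median added came within 1.7 kcal/mol of the barrier at ωB97M-V/def2-TZVP in eight of ten or more of these steps: allow for as much on a next step of the class. This step's own sum, 42.5 kcal/mol, misses its barrier at ωB97M-V/def2-TZVP by 0.6 kcal/mol: within the allowance.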